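`C/[N+:6]([CH2-:9])=[CH:5]/[C:1](C)=O.CO/[CH:8]=[CH:2]/C`

The job on this drawing is to make two new carbon-carbon bonds, C5-C8 and C9-C2, in the step `C/[N+:6]([CH2-:9])=[CH:5]/[C:1](C)=O.CO/[CH:8]=[CH:2]/C>>CO[C@H:8]1[C@H:5]([C:1](C)=O)[N:6](C)[CH2:9][C@@H:2]1C`. Nothing is drawn as breaking outright, and C8-C2 and C5-N6 each drop to a single bond. The step drawn here, read from left to right, is a 1,3-dipolar cycloaddition of an azomethine ylide to an alkene.

Now to what sits on each partner. In the left-hand partner, N6 carries the positive charge and a methyl group, C9 is a methylene end with the negative charge, and C5 holds the acetyl group, with C1 as its carbonyl carbon. In the alkene, C8 carries the methoxy group and C2 carries a methyl group. C5 has to join C8 and C9 has to join C2, and the new ring runs through C5, C8, C2, C9 and N6. The product as drawn has a five-membered ring with one nitrogen in it. N6 is neutral in the product, and C5, C8 and C2 are drawn as stereocentres there. The acetyl group stays on C5, and the methoxy and methyl groups stay on their carbons. The transition state in the calculation has the exo shape, with the carbonyl group on C5 s-cis. Endo and exo go by the alkene's methyl group here, and not by its ether group.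

Three things are open at this stage: where the transition state lies, how high it stands, and whether the two new bonds form together or one after the other.

What follows is electronic energy at B3LYP-D3(BJ)/def2-SVP in the gas phase, with each barrier counted from the complex of the two partners, wherever nothing else is named. Likewise, by bond order is meant the Wiberg bond order in the IAO basis. The atoms to watch are C9 and C2, and C5 and C8. 24% of the way along the stretch of the path in which the bonds change, the electronic energy at B3LYP-D3(BJ)/def2-SVP in the gas phase lies 8.1 kcal/mol above the complex of the two partners; C5-C8 measures 2.72 Å (bond order 0.13), C9-C2 measures 2.26 Å (0.27).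

Where does the transition state lie? 34% of the stretch of the path in which the bonds change lies before the transition state. How high does it stand? The computed profile has a barrier that comes to 9.0 kcal/mol above the complex of the two partners, in electronic energy at B3LYP-D3(BJ)/def2-SVP in the gas phase. A second calculation on the same geometry sets beside it a barrier that comes to 11.9 kcal/mol above the complex of the two partners, in electronic energy at ωB97M-V/def2-TZVP//B3LYP-D3(BJ)/def2-SVP in the gas phase.

Is this transition state early or late? Early or late is judged here by the bond orders: on average the two forming bonds have come 31% of their way at the transition state (early under 40%, late over 60%), which makes it early; the place on the way, in per cent of the stretch, is a second measure.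

Do C5-C8 and C9-C2 form together or one after the other? Along the path C5-C8 lags behind C9-C2. The path has a single stage.

Back to the same four atoms, C5, C8, C9 and C2. 76% of the way along the stretch of the path in which the bonds change, the electronic energy at B3LYP-D3(BJ)/def2-SVP in the gas phase lies 9.9 kcal/mol below the complex of the two partners; C5-C8 measures 2.14 Å (bond order 0.58), C9-C2 measures 1.60 Å (0.92).

From the point at 76% of that stretch the energy has 24.6 kcal/mol yet to fall to the minimum at the product end of the path. The calculation gives a reaction energy of -34.5 kcal/mol between the minima at the two ends of the path, in electronic energy at B3LYP-D3(BJ)/def2-SVP in the gas phase. For steps of this kind the more reliable ωB97M-V/def2-TZVP puts the reaction energy about 9 kcal/mol lower than B3LYP-D3(BJ)/def2-SVP does, which would make it about -44 kcal/mol for this step.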